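`C[C:6](=O)[O:7]/[CH:4]=[CH:5]\[CH:8]=[N:1]\c1cccc(Cl)c1>>C[C:6](=O)[N:1](c1cccc(Cl)c1)/[CH:8]=[CH:5]\[CH:4]=[O:7]`

`CCC/[N:1]=[CH:8]/[CH:5]=[CH:4]\[O:7][C:6](C)=O>>CCC[N:1](/[CH:8]=[CH:5]\[CH:4]=[O:7])[C:6](C)=O`

The two reactions drawn here belong to one class: read from left to right, each is a 1,5-shift of an acyl group from oxygen to nitrogen.

Both the 3-chlorophenyl member and the propyl member are built on one chain of atoms: N1, C8, C5, C4 and O7 stand in a row, with a double bond from N1 to C8, a single bond from C8 to C5, a double bond from C5 to C4 and a single bond from C4 to O7. O7 carries an acetyl group, whose carbonyl carbon C6 bears a methyl group and a doubly bonded oxygen. Each reactant is thus an imine at one end of the chain and an enol ester at the other. In both reactions N1-C6 forms and O7-C6 breaks, in the same step. As drawn, C8-C5 and C4-O7 each rise to a double bond, and N1-C8 and C5-C4 each drop to a single bond.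

The one group that differs stands on N1, an atom that gains a bond. In the 3-chlorophenyl member it is a benzene ring with a chlorine atom on its third carbon, counted from the carbon bonded to N1; in the propyl member it is an unbranched chain of three carbons. None of this group's own bonds forms or breaks.

Each product is an amide: N1 bears the acetyl group, its original substituent and C8, and the chain ends at C4 and O7 in an aldehyde.

A gap is called only where it is larger than 1.0 kcal/mol; for either member a barrier is the height above the reactant at its lowest located minimum; one set of geometries, from B3LYP-D3(BJ)/def2-SVP, serves both kinds of energy, and the harmonic frequencies come from there too; the barriers are given at B3LYP-D3(BJ)/def2-SVP, in the gas phase, all of them; zero-point-corrected means that the zero-point energy of the harmonic vibrations is added to the electronic energy.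

The barriers in electronic energy are 13.4 kcal/mol for the 3-chlorophenyl member and 10.9 kcal/mol for the propyl member, a gap of 2.5 kcal/mol with the propyl member as the lower.

The 3-chlorophenyl member's barrier stands at 13.2 kcal/mol and the propyl member's at 11.1 kcal/mol in the zero-point-corrected energy, a gap of 2.1 kcal/mol with the propyl member as the lower.

From electronic energy to the zero-point-corrected energy the 3-chlorophenyl member's barrier moves by -0.2 kcal/mol and the propyl member's by +0.2 kcal/mol; taken as the propyl member's barrier less the 3-chlorophenyl member's, the gap is -2.5 kcal/mol in electronic energy and -2.1 kcal/mol in the zero-point-corrected energy, a move of 0.4 kcal/mol.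

Among 171 counted pairs that 150 reactions of the class form, a barrier's move has a median size of 0.2 kcal/mol, a gap's move one of 0.1 kcal/mol, and eight of ten gaps move by no more than 0.3 kcal/mol; the order that is called in electronic energy, in 104 pairs, stands in the zero-point-corrected energy in 100, is turned round in none and is too close to call in 4; the count takes in this pair too.

Turning to a further pair of the class, the gap in the zero-point-corrected energy is usually found within 0.3 kcal/mol of the gap in electronic energy; a barrier by itself moves by 0.2 kcal/mol in the median, at least twice as far as a gap (0.1 kcal/mol); these numbers leave aside how near the harmonic treatment comes to the truth.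

For this pair the gap's move is 0.4 kcal/mol: beyond the 0.3 kcal/mol that covers eight cases of ten; and the order stands: the lower barrier is the propyl member's in electronic energy and in the zero-point-corrected energy.

How often such an estimate holds was counted on some computed cases of the class; for further cases it may hold less often.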